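`CC[C@:9]1(F)[CH:3]=[CH:4][C:6]1=O>>CC/[C:9](F)=[CH:3]\[CH:4]=[C:6]=O`

`COC(OC)[C@:9]1(F)[CH:3]=[CH:4][C:6]1=O>>COC(OC)/[C:9](F)=[CH:3]\[CH:4]=[C:6]=O`

The two reactions drawn here belong to one class: read from left to right, each is an electrocyclic ring opening of a cyclobutenone to a vinylketene.

Both reactants share one core: a four-membered ring of carbon atoms that holds a ketone carbonyl and one ring double bond. Around this ring stand C6, the carbonyl carbon; C4 and C3, joined by the ring double bond and each carrying one hydrogen; and C9, a saturated stereocentre that carries a fluorine atom and is bonded to C6. The drawn change is the same in both reactions. The C6-C9 bond breaks, and no bond forms between atoms that are apart in the reactant. C4-C3 drops to a single bond, C3-C9 rises to a double bond, and C6-C4 rises to a double bond. The one group that is changed stands on C9, an end of the bond that breaks: an ethyl group in the ethyl member, and in the dimethoxymethyl member a dimethoxymethyl group, a carbon bearing two methoxy groups and one hydrogen. No bond inside this group changes as drawn. Each product is an open chain. Its C9, a stereocentre in the reactant, is an alkene carbon bearing fluorine and the group, and its C6 forms the ketene unit, doubly bonded to C4 and to oxygen.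

The numbers compared are electronic energies in the gas phase; the energies at both levels rest on the geometries optimised at B3LYP-D3(BJ)/def2-SVP; the two barriers have the same kind of zero: the reactant at its lowest located minimum; no lower barrier is named where the two lie within 1.0 kcal/mol. At M06-2X/def2-TZVP one finds a barrier of 27.9 kcal/mol for the ethyl member and of 26.8 kcal/mol for the dimethoxymethyl member, a gap of 1.1 kcal/mol with the dimethoxymethyl member as the lower. The ethyl member comes to a barrier of 28.7 kcal/mol at ωB97M-V/def2-TZVP, the dimethoxymethyl member to one of 28.0 kcal/mol; the gap, 0.7 kcal/mol, is too close to call. The ethyl member's barrier moves by +0.8 kcal/mol from M06-2X/def2-TZVP to ωB97M-V/def2-TZVP, the dimethoxymethyl member's by +1.2 kcal/mol; the gap, the dimethoxymethyl member's barrier less the ethyl member's, goes from -1.1 kcal/mol to -0.7 kcal/mol: a move of 0.4 kcal/mol. Taking the counted pairs of the class together, 350 pairs of 307 reactions, the median size of a barrier's move is 0.8 kcal/mol, that of a gap's move 0.2 kcal/mol; 0.4 kcal/mol or less is the move of eight gaps in ten; of the 223 pairs whose gap is called at M06-2X/def2-TZVP, the order at ωB97M-V/def2-TZVP is the same in 205, the reverse in none and too close to call in 18; this pair is one of those counted. For a further pair of this class, the gap at M06-2X/def2-TZVP stands for the gap at ωB97M-V/def2-TZVP, give or take 0.4 kcal/mol in eight cases of ten; the barriers themselves move at least twice as far: 0.8 kcal/mol in the median against 0.2 kcal/mol; the 0.4 kcal/mol comes from the spread of the gaps' moves and says nothing of the error of either level. For this pair the gap's move is 0.4 kcal/mol: within the 0.4 kcal/mol that covers eight cases of ten; and the order that is called at M06-2X/def2-TZVP cannot be called at ωB97M-V/def2-TZVP.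

How often such an estimate holds was counted on some computed cases of the class; for further cases it may hold less often.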